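At the reactant end of the path stand the azide `CC[N:9]=[N+:5]=[N-:2]` and the alkene `C/[CH:7]=[CH:3]/[N+](=O)[O-]`. In the azide an ethyl group sits on N9, and a chain of three nitrogen atoms runs from N9 through N5 to N2, with a formal positive charge on N5 and a formal negative charge on N2. In the alkene a double bond joins C7 and C3; C7 bears a methyl group and C3 bears the nitro group. Each of these two carbon atoms also carries one hydrogen. The step as drawn is `CC[N:9]=[N+:5]=[N-:2].C/[CH:7]=[CH:3]/[N+](=O)[O-]>>CC[N:9]1[N:5]=[N:2][C@@H:7](C)[C@@H:3]1[N+](=O)[O-]`. The step drawn here, read from left to right, is a 1,3-dipolar cycloaddition of an azide to an alkene. Reading the two sides of the arrow, two bonds form: N9-C3 and N2-C7. Each new bond links one end of the azide chain to one carbon of the alkene. The drawing joins the nitrogen that bears the ethyl group to the carbon that bears the nitro group, and the terminal nitrogen N2 to the carbon that bears the methyl group. The product `CC[N:9]1[N:5]=[N:2][C@@H:7](C)[C@@H:3]1[N+](=O)[O-]` holds a ring of five atoms: N9, N5, N2, C7 and C3. Within that ring N9-N5 drops to a single bond, and C3-C7 drops to a single bond as well. N5 and N2 are joined by a double bond on both sides of the arrow, and their formal charges are absent from the product; the only formal charges left there belong to the nitro group. C3 keeps its nitro group, C7 its methyl group and N9 its ethyl group, so all three substituents end up on the ring. Two conventions apply from here on. The level is B3LYP-D3(BJ)/def2-SVP in the gas phase and the energies are given in electronic energy, unless something else is named; a barrier is counted from the complex of the two partners. Bond orders are Wiberg bond orders in the IAO basis. Along the path the bonds change in one stage. Where on the path does the transition state lie? The transition state lies at 47% of the stretch of the path in which the bonds change. How far have the two forming bonds come by their bond orders at that point? The two forming bonds have made 38% of their change in bond order at the transition state, on average: by that measure (under 40% early, over 60% late) it is early; where it lies on the way, in per cent of the stretch, is another measure. How high does the transition state stand? The calculation gives a barrier of 19.5 kcal/mol above the complex of the two partners, in electronic energy at B3LYP-D3(BJ)/def2-SVP in the gas phase. Beside it stands a barrier of 23.1 kcal/mol above the complex of the two partners, in electronic energy at ωB97M-V/def2-TZVP//B3LYP-D3(BJ)/def2-SVP in the gas phase. The atoms to look at next are N9 and C3, and N2 and C7: 51% of the way along the stretch of the path in which the bonds change the electronic energy at B3LYP-D3(BJ)/def2-SVP in the gas phase lies 19.4 kcal/mol above the complex of the two partners; N9-C3 measures 2.08 Å (bond order 0.39), N2-C7 measures 1.98 Å (0.48). Then the same two pairs of atoms, N9 with C3 and N2 with C7, stand once more in view: 97% of the way along that stretch the energy lies at -12.0 kcal/mol; N9-C3 measures 1.55 Å (bond order 0.93), N2-C7 measures 1.53 Å (0.95). The point at 97% of that stretch is not the path's end: its energy stands 7.8 kcal/mol above the minimum at the product end of the path. The step has a reaction energy between the minima at the two ends of the path, in electronic energy at B3LYP-D3(BJ)/def2-SVP in the gas phase that comes to -19.8 kcal/mol.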